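Which bonds change in the step `COC(OC)[CH2:5][N+:3]#[C-:4]>>COC(OC)[CH2:5][C:4]#[N:3]`, and what stands at its reacting atoms?

A dimethyl acetal group stands on the methylene carbon C5, and C5 is also the carbon that carries the isocyano group on the left side. The step drawn here, read from left to right, is a rearrangement of an isocyanide to a nitrile.

The reactant `[C-:4]#[N+:3][CH2:5]C(OC)OC` has C5 bonded to N3. In its isocyano group, N3 bears a formal positive charge and the terminal carbon C4 bears a formal negative charge. The product `COC([CH2:5][C:4]#[N:3])OC` has C5 bonded to C4 in a cyano group, and this group bears no formal charges. C4, the terminal atom on the left, is the inner atom on the right; N3, the inner atom on the left, is the terminal atom on the right. Both changes take place at C5. On the product side C5-C4 forms as a new bond, and from the reactant side C5-N3 breaks.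

The class is one in which one molecule becomes another; the two reaction energies told here are taken between the reactant and the product, each at its lowest located minimum, as the product side's energy less the reactant side's; energies, geometries and harmonic frequencies alike come from B3LYP-D3(BJ)/def2-SVP, gas phase; free energies are for ideal gases at 298.15 K, each species at 1 atm. The correction of this step is +0.2 kcal/mol: its reaction energy is -20.6 kcal/mol in electronic energy and -20.4 kcal/mol in free energy. The entropy term alone comes to +0.1 kcal/mol: as many molecules leave as entered, and what changes is mostly vibration; beside the entropy term stands +0.1 kcal/mol of zero-point energy and thermal enthalpy. Across all classes, over 14,077 computed steps in which one molecule becomes another (none larger than 26 non-hydrogen atoms), the middle one of the corrections is 0.0 kcal/mol; four in five stay between -1.7 kcal/mol and +2.8 kcal/mol; a step of an unknown class can go by its electronic reaction energy alone, give or take 2.8 kcal/mol. Within the class, over 192 counted steps, the correction has its median at +0.4 kcal/mol; +0.1 kcal/mol to +0.5 kcal/mol holds four of five; this step lies inside that range. For a further step of the class: add 0.4 kcal/mol to its electronic reaction energy to obtain the one in free energy; margin 0.3 kcal/mol, as far as that range reaches from the median; the margins told here describe the correction's spread, not the reaction energy's accuracy. Worked on this step, the rule by the count of molecules keeps -20.6 kcal/mol; computed: -20.4 kcal/mol; 0.2 kcal/mol apart, inside the count's margin of 2.8 kcal/mol. With the class's median instead, -20.6 kcal/mol plus 0.4 kcal/mol makes -20.2 kcal/mol, 0.2 kcal/mol away from the computed -20.4 kcal/mol, inside the class's margin of 0.3 kcal/mol; the two estimates are equally close.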